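Right, the drawing comes before anything else. In `COC[C:2]#[N+:4][S-:9]` I read a chain of three atoms: C2, N4, S9. C2 is triple-bonded to N4, and N4 is singly bonded to S9. N4 carries the formal plus charge. S9 carries the formal minus charge. On C2 sits a methylene carbon, and that carbon holds a methoxy group. The partner is `FC(F)(F)Oc1ccc([C:8]#[N:7])cc1`. There C8 is triple-bonded to N7, N7 is a terminal atom, and C8 is attached to a benzene ring. That ring bears a trifluoromethoxy group para to the cyano group.

I write the whole step out: `COC[C:2]#[N+:4][S-:9].FC(F)(F)Oc1ccc([C:8]#[N:7])cc1>>COC[c:2]1[n:4][s:9][c:8](-c2ccc(OC(F)(F)F)cc2)[n:7]1`. As drawn, from left to right, this step is a 1,3-dipolar cycloaddition of a nitrile sulfide to a cyano group.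

The product holds a five-membered ring. I walk round it: C2, N4, S9, C8, N7, and back to C2. So C2 now has N7 as a neighbour, and S9 has C8 as a neighbour. Two new bonds, then: C2-N7 and S9-C8. C2-N4 and N7-C8 are triple bonds on the left of the arrow and ring bonds on the right. The methoxymethyl group stays on C2, and the benzene ring stays on C8. Nothing inside either group changes as drawn.

That is my map of the atoms. Now I need numbers, and I settle how to read them. Unless the sentence names something else, read every energy as electronic energy at B3LYP-D3(BJ)/def2-SVP in the gas phase and every barrier as measured from the complex of the two partners. By bond order is meant the Wiberg bond order in the IAO basis. The path has a single stage.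

My eye goes to C2-N7 and S9-C8. The point at 3% of the stretch of the path in which the bonds change has an electronic energy at B3LYP-D3(BJ)/def2-SVP in the gas phase of 8.7 kcal/mol above the complex of the two partners, with 2.45 Å for C2-N7 (bond order 0.06), 2.92 Å for S9-C8 (0.08).

Where does the transition state lie? The transition state lies at 31% of the stretch of the path in which the bonds change.

How high does it stand? The calculation finds a barrier of 13.3 kcal/mol in electronic energy above the complex of the two partners at B3LYP-D3(BJ)/def2-SVP in the gas phase. Beside it stands a barrier of 15.6 kcal/mol in electronic energy above the complex of the two partners at ωB97M-V/def2-TZVP//B3LYP-D3(BJ)/def2-SVP in the gas phase.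

How far have the bond changes come at that saddle point? Judged by how far the bond changes have come at the transition state, 22% on average (under 40% early, over 60% late), the transition state is early; the per cent of the stretch says where it lies on the way, which is another measure.

I walk on along the path and stay with C2-N7 and S9-C8. The point at 75% of the stretch of the path in which the bonds change has an electronic energy at B3LYP-D3(BJ)/def2-SVP in the gas phase of 17.4 kcal/mol below the complex of the two partners, with 1.44 Å for C2-N7 (bond order 1.09), 2.20 Å for S9-C8 (0.80).

Still, the point at 75% of that stretch is not the path's end: its energy stands 26.6 kcal/mol above the minimum at the product end of the path. Across the step the calculation gives a reaction energy that comes to -44.0 kcal/mol in electronic energy between the minima at the two ends of the path at B3LYP-D3(BJ)/def2-SVP in the gas phase.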